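`COC(=O)[N-:3]/[N+:2](C)=[N:9]/C.C[CH:7]=[CH2:6]`

Notes to self. Two bonds to make, N9-C6 and N3-C7, in the reaction drawn as `COC(=O)[N-:3]/[N+:2](C)=[N:9]/C.C[CH:7]=[CH2:6]>>COC(=O)[N:3]1[N:2](C)[N:9](C)[CH2:6][C@@H:7]1C`. As drawn, from left to right, this step is a 1,3-dipolar cycloaddition of an azimine to an alkene.

The left side has two molecules. `C/[N:9]=[N+:2](\C)[N-:3]C(=O)OC` is an open chain of three nitrogens, N3, N2 and N9. N3 carries the formal negative charge and the ester group, a methoxycarbonyl unit. N2, the middle atom, carries the formal positive charge and a methyl group. N9 is double-bonded to N2 and carries a methyl group of its own. The partner `[CH2:6]=[CH:7]C` is propene: C6 is the methylene end of its double bond, and C7 is the other alkene carbon, bearing one hydrogen and a methyl group.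

The right side is a single molecule, `COC(=O)[N:3]1[C@@H:7](C)[CH2:6][N:9](C)[N:2]1C`, with a five-membered ring of N3, N2, N9, C6 and C7. No bond is drawn as broken. N9-N2 drops to a single bond, and C6-C7 drops to a single bond. The formal charges are gone: all three ring nitrogens are neutral as drawn. C6 is a ring methylene bonded to N9, and C7, bonded to N3, is a stereocentre drawn with one configuration.

Both levels are run on one set of geometries, from B3LYP-D3(BJ)/def2-SVP; electronic energies in the gas phase are used throughout; a reaction energy is the difference between the separate, relaxed molecules of the two sides. From M06-2X/def2-TZVP to ωB97M-V/def2-TZVP this step's reaction energy goes from -43.2 kcal/mol to -44.0 kcal/mol, a shift of -0.8 kcal/mol. In this class, with 232 steps counted, the shift has its median at -2.1 kcal/mol; -2.6 kcal/mol to -1.2 kcal/mol holds eight of ten; this step, one of those counted, lies over that span. For a further step in this class, its reaction energy at M06-2X/def2-TZVP less 2.1 kcal/mol stands for the one at ωB97M-V/def2-TZVP, give or take 0.9 kcal/mol, that span's farthest reach from its median; that margin is on the change of level alone. This step by the rule: -43.2 kcal/mol less 2.1 kcal/mol comes to -45.3 kcal/mol, where ωB97M-V/def2-TZVP gives -44.0 kcal/mol, a gap of 1.3 kcal/mol, outside the margin.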